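`CC[C:3]1=[CH:5][CH2:7][C:6](=O)[O:9][C@@H:2]1C>>CC/[C:3]([CH:5]=[CH2:7])=[CH:2]\C.O=[C:6]=[O:9]`

`CC(C)[C:3]1=[CH:5][CH2:7][C:6](=O)[O:9][C@H:2]1C>>CC(C)/[C:3]([CH:5]=[CH2:7])=[CH:2]\C.O=[C:6]=[O:9]`

The pair shown is made of two reactions of a single class: from left to right as drawn, a retro-hetero-Diels-Alder loss of carbon dioxide from a 3,6-dihydro-2-pyranone to a diene each time.

Both the ethyl member and the isopropyl member start from the same kind of six-membered ring, a cyclic ester with one carbon-carbon double bond in it. Each reaction has that one ring compound on the left-hand side and two molecules on the right-hand side: an open-chain diene and carbon dioxide.

Walking round the ring, C2 carries a methyl group and is bonded to O9. O9 is bonded to the carbonyl carbon C6, C6 to the methylene carbon C7, and C7 to C5. C5 is double-bonded to C3, and C3 closes the ring to C2.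

In both reactions, two bonds break: C7-C6 and C2-O9. The piece that leaves is carbon dioxide, in which O9-C6 rises to a double bond. In the diene, C7-C5 and C3-C2 each rise to a double bond, and C5-C3 drops to a single bond.

The one group that is changed is the substituent on C3: ethyl in the ethyl member, isopropyl in the isopropyl member. On the left-hand side it stands directly on C3, an atom whose bonds change. On the right-hand side it stands on that same atom, now the diene carbon between C5 and C2.

Structures are not part of the comparison: reactants and products are the gas-phase ones in both media; lower means further towards the negative; at 1.0 kcal/mol or less apart, two reaction energies are too close to call; only the medium changes; the reaction energies stay electronic and at B3LYP-D3(BJ)/def2-SVP; either member's reaction energy is a difference between the separate, relaxed molecules of the two sides: right-hand side less left-hand side.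

In the gas phase the reaction energy of the ethyl member is 4.6 kcal/mol and that of the isopropyl member 7.3 kcal/mol; the two differ by 2.7 kcal/mol, with the ethyl member the lower.

Taken in a conductor-like polarizable continuum model of acetonitrile, the reaction energy is 8.4 kcal/mol in the ethyl member's case and 11.0 kcal/mol in the isopropyl member's, so that the ethyl member lies 2.6 kcal/mol lower.

The difference, the isopropyl member's reaction energy less the ethyl member's, is what a formal exchange would cost or give: the isopropyl member's reaction forwards together with the ethyl member's backwards.

As the medium changes, the ethyl member's reaction energy shifts by +3.8 kcal/mol, the isopropyl member's by +3.7 kcal/mol; the difference reads +2.7 kcal/mol in the gas phase and +2.6 kcal/mol in the conductor-like model of acetonitrile and so changes by 0.1 kcal/mol.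

The count for this class covers 300 pairs built from 247 reactions: a pair's difference changes by a median of 0.5 kcal/mol, against 3.2 kcal/mol for a reaction energy alone, both as sizes; in eight pairs out of ten the change is 1.0 kcal/mol or less; a lower member is named in the gas phase in 215 pairs; in the conductor-like model of acetonitrile that member stays lower in 198, gives way in 1, and the call is too close in 16; this pair was itself counted.

If a further pair from the class is to be judged, the difference in the gas phase serves as the estimate in the conductor-like model of acetonitrile, to within 1.0 kcal/mol eight times out of ten; the lower member stays the lower in 198 of 215 pairs that can be ranked; single reaction energies are shifted at least twice as much, 3.2 kcal/mol against 0.5 kcal/mol in the median; the 1.0 kcal/mol reflects how the differences scatter, not how accurate the continuum model is.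

The rule, applied to this pair, misses by 0.1 kcal/mol, within the 1.0 kcal/mol allowed; and the ethyl member keeps the lower reaction energy from the gas phase to the conductor-like model of acetonitrile.

How often such an estimate holds was counted on some computed cases of the class; for further cases it may hold less often.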